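Which bonds change, and between which atoms, in the step `COC(=O)c1ccc([C@H:5]2[CH:6]=[CH:3][CH2:4][S@@:8](=O)[O:2]2)cc1>>COC(=O)c1ccc(/[CH:5]=[CH:6]/[CH:3]=[CH2:4])cc1.O=[S:8]=[O:2]`? C5 carries one hydrogen, the ring oxygen O2 and a phenyl ring whose para position holds a methyl ester group; its other ring neighbour is C6, an alkene carbon with one hydrogen. C4 is a methylene carbon that joins C3, the other alkene carbon, to S8, and S8 carries C4, O2 and an exocyclic oxygen drawn with a double bond. As drawn, from left to right, this step is a retro-hetero-Diels-Alder loss of sulfur dioxide from a sultine to a diene.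

The sultine is a six-membered ring, read round as C5, C6, C3, C4, S8 and O2, with its one carbon-carbon double bond between C3 and C6. Both C5 and S8 are drawn as stereocentres. The ester group and the phenyl ring hold no bond that changes, and the exocyclic oxygen stays on S8. Two bonds break, C4-S8 and C5-O2, and these two breaks split the ring into a chain of four carbons and a fragment of one sulfur and two oxygens. Within the chain, C3-C6 drops to a single bond, C4-C3 rises to a double bond, and C6-C5 rises to a double bond. In the other fragment, O2-S8 rises to a double bond. The products are `[CH2:4]=[CH:3]/[CH:6]=[CH:5]/c1ccc(C(=O)OC)cc1` and `O=[S:8]=[O:2]`. The new C6-C5 double bond is drawn trans, C5 now bears the phenyl ring and one hydrogen as an alkene carbon, C4 is now a methylene end, and S8 now bears two doubly bonded oxygens.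

Geometries from B3LYP-D3(BJ)/def2-SVP; on them electronic energies in the gas phase, barriers from the reactant at its lowest located minimum. 16.5 kcal/mol at B3LYP-D3(BJ)/def2-SVP, 10.8 kcal/mol at B3LYP-D3(BJ)/def2-TZVP: this step's barrier moves by -5.7 kcal/mol between the two. The class's own record, 78 steps computed alike: a median move of -4.6 kcal/mol, eight of ten from -5.3 kcal/mol to -3.2 kcal/mol: this step lies under the lower end of that span. A next step of this class computed alike: its barrier at B3LYP-D3(BJ)/def2-SVP plus the class's median, give or take 1.4 kcal/mol, is what to expect at B3LYP-D3(BJ)/def2-TZVP: it held in eight of ten or more of these steps. For this step the sum is 11.9 kcal/mol and the barrier at B3LYP-D3(BJ)/def2-TZVP 10.8 kcal/mol: 1.1 kcal/mol apart, within the allowance.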